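Two structures on the left, two on the right: `C(C)(N1N=C(c2ccc3O[C@@](C=Cc3[c:4]2[O-:7])(C)CCC=C(C)C)C[C@H]1c1cccnc1)=O.[CH3:6][Br:8]>>C(C[C@]1(C)Oc2c([c:4](c(C3C[C@@H](c4cccnc4)N(C(=O)C)N=3)cc2)[O:7][CH3:6])C=C1)C=C(C)C.[Br-:8]`. The forecaster pictured a single step with O7 coming in behind C6. In kind, the step is a halide displacement at carbon by an aryloxide. I read the drawing. On the left O7 carries the formal negative charge and sits on the ring carbon C4. The bromomethane has C6 joined to Br8. On the right O7 is bonded to C6, and Br8 stands alone as bromide. In the same step O7-C6 forms and C6-Br8 breaks.

Now the forecast, piece by piece. The forecaster reasoned that a bare alkoxide would have almost no central barrier with a leaving group as good as bromide. But it judged this oxygen much less reactive. The forecaster argued that the charge on O7 would spread into the ring and on into the neighbouring carbon-nitrogen double bond. That should soften the nucleophile and shrink the driving force. Forming the aryl ether and bromide should still be clearly downhill. The forecaster assumed that the groups on either side of C4 would cost only a little against so small a partner. The forecaster concluded on one figure for the barrier. The forecaster judged that a downhill step should have a transition state somewhere from early to central. It expected C6-Br8 to be stretched and O7-C6 to remain long, with a figure for each.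

I turn to the calculation. A neural network potential named OrbMol v2 produced both geometries and energies. Throughout, the scale is gas-phase free energy (low modes after Grimme, 298 K, 1 atm), from the complex of the two partners, unless noted.

How high is the climb? The calculation shows a barrier that comes to 16.4 kcal/mol. The blind forecast of 15.0 kcal/mol for the barrier proved 1.4 kcal/mol too low. The path was traced from a single initial conformer.

Next, the bonds. For these, GFN2-xTB provided the Wiberg bond orders and the charges. I begin with the charge. The substrate has given up charge at the saddle point, and the bromomethane has taken up charge at the saddle point. On the ring side of the oxygen I find a bond order of 1.31 for C4-O7 in the transition state.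

The breaking bond comes now. The saddle point shows a bond order of 0.57 for C6-Br8. I set two pictures side by side: C6-Br8 measuring 1.95 Å at the reactant end of the path, and C6-Br8 measuring 2.39 Å in the transition state. The guess of 2.32 Å for C6-Br8 turned out 0.07 Å too short.

Now the bond that forms. Here I read a bond order of 0.33 for O7-C6. For comparison I take O7-C6 measuring 1.44 Å at the path's product end, and against it O7-C6 measuring 2.01 Å at the transition state. The guess of 2.05 Å for O7-C6 proved 0.04 Å too long. The potential was fitted to ωB97M-V/def2-TZVPD.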